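Two small partners meet in this case, and the drawn structures already say much about them. In the diazo ester `COC(=O)[C:8](C)=[N+:1]=[N-:5]`, the terminal carbon C8 carries a methyl group and an ester group. C8 is joined to N1, and N1 is joined to the terminal nitrogen N5. In cyclopropene, `[CH:4]1=[CH:7]C1`, the ring carbons C7 and C4 share the double bond and each bears one hydrogen, while a methylene carbon closes the three-membered ring. The only substituents on any reacting atom are therefore the two groups on C8.

The labelled reaction `COC(=O)[C:8](C)=[N+:1]=[N-:5].C1[CH:7]=[CH:4]1>>COC(=O)[C@@:8]1(C)[N:1]=[N:5][C@@H:4]2C[C@H:7]12` shows what has to change. Two bonds form, C8-C7 and N5-C4. As drawn, C8-N1 drops to a single bond, and C7-C4 drops to a single bond. The atoms C8, N1, N5, C4 and C7 close a new five-membered ring, and this ring shares C4 and C7 with the three-membered ring, which stays in the product as a cyclopropane. C8 ends up bonded to the methyl group, the ester group, N1 and C7, and it is now a stereocentre.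

Here lies the fork. Both paths make the same bonds in the same step. Path 1 leads to `COC(=O)[C@@:8]1(C)[N:1]=[N:5][C@@H:4]2C[C@@H:7]21` and path 2 to `COC(=O)[C@:8]1(C)[N:1]=[N:5][C@@H:4]2C[C@@H:7]21`, and these two drawings differ in the configuration at C8 alone, with the ring-fusion centres written alike.

One would expect the fork to matter through a single point: whether the ester group or the methyl group would end up on the side of the new ring that carries the methylene bridge. The forecaster reasoned that path 1 would place the ester group opposite the bridge and the methyl group beside it. It reasoned that path 2 would place the ester group beside the bridge. The forecaster pictured the cyclopropene ring as folded in the transition state, with its methylene projecting toward the groups on the dipole. An extended ester group should brush against that methylene and its two hydrogens more than a small methyl group would. The forecaster expected that path 1 would have the lower barrier.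

The level is ωB97M-V/def2-TZVP//B3LYP-D3(BJ)/def2-SVP in the gas phase and the energies are given in electronic energy, unless something else is named; a barrier is counted from the separated molecules. The blind forecast that path 1 would have the lower barrier does not hold: the barrier in electronic energy above the separated molecules at ωB97M-V/def2-TZVP//B3LYP-D3(BJ)/def2-SVP in the gas phase on path 1, 10.6 kcal/mol, and that on path 2, 10.5 kcal/mol, are about the same. The barrier in electronic energy above the separated molecules at ωB97M-V/def2-TZVP//B3LYP-D3(BJ)/def2-SVP in the gas phase of path 2 and that of path 1 lie 0.1 kcal/mol apart, which counts as about the same. Path 2 and path 1 lie too close to name a winner.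

What do the two saddle points look like? In each of them the reacting atoms form a ring of five atoms, and the ester carbonyl group is s-trans to the C8-N1 bond in both. How far have the bonds come there? Bond orders are Wiberg bond orders in the IAO basis, at B3LYP-D3(BJ)/def2-SVP. The transition state is early in both paths. For the two new bonds on the first route, the calculation finds that C8-C7 and N5-C4 are about equally far along at the transition state of path 1. Setting the two saddle points side by side, the two paths are about the same in the C8-C7 distance, the N5-C4 distance, the mean share of their change in bond order that the two forming bonds have made and the synchronicity, all at the transition state.

Now the two products, drawn apart only at C8. The reaction energy in electronic energy between the separate, relaxed molecules of the two sides at ωB97M-V/def2-TZVP//B3LYP-D3(BJ)/def2-SVP in the gas phase on path 1, -58.6 kcal/mol, and that on path 2, -59.3 kcal/mol, are about the same. One further pair of barriers remains for the reader to set beside the first. The barrier in electronic energy above the separated molecules at B3LYP-D3(BJ)/def2-SVP in the gas phase on path 1, 7.1 kcal/mol, and that on path 2, 6.5 kcal/mol, are about the same.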